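Which bonds have to be made and broken in `CC(=O)c1ccc([C:7]2=[C:9](C)[CH2:5][C:1](=[O:8])[CH2:4]2)cc1>>CC(=O)c1ccc([C:7]([C:9](C)=[CH2:5])=[CH2:4])cc1.[C-:1]#[O+:8]`?

The step drawn here, read from left to right, is a cheletropic loss of carbon monoxide from a cyclic ketone to a diene.

Two bonds break: C5-C1 and C4-C1, the two ring bonds at the carbonyl carbon C1. As drawn, no bond forms between atoms that were unbonded. The remaining changes are changes of order among bonds already present: C5-C9 rises to a double bond, C7-C4 rises to a double bond, and C9-C7 drops to a single bond.

What is the molecule on the left? The reactant `CC(=O)c1ccc([C:7]2=[C:9](C)[CH2:5][C:1](=[O:8])[CH2:4]2)cc1` is a cyclic ketone with a five-membered ring. That ring runs from C1 to C5, on to C9 and C7, then to C4 and back to C1. C1 carries the carbonyl oxygen O8, C5 and C4 are the two methylene carbons beside it, and C7 and C9 share the ring's double bond.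

What do the reacting atoms bear? C9 carries a methyl group. C7 carries a benzene ring, and that benzene ring has an acetyl group para to C7. C5 and C4 each carry two hydrogens and no further group, and C1 carries O8 and no further group. The two methylene carbons still differ in their surroundings: C5 stands beside the methyl-bearing C9, while C4 stands beside the aryl-bearing C7. The acetyl group stands at a distance from the ring of the ketone, and it is drawn unchanged on both sides of the arrow.

What stands on the right? The diene `[CH2:5]=[C:9](C)[C:7](=[CH2:4])c1ccc(C(C)=O)cc1` is a chain of four carbons, C4, C7, C9 and C5, with double bonds at C7-C4 and C5-C9 and a single bond at C9-C7 between them. C4 and C5 are its two terminal methylene carbons. The methyl group remains on C9, and the substituted benzene ring remains on C7.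

And what becomes of C1 and O8? They leave as the second product, carbon monoxide, `[C-:1]#[O+:8]`. C1-O8 is a double bond in the ketone and is drawn as a triple bond in this product, with a formal negative charge on C1 and a formal positive charge on O8.

At B3LYP-D3(BJ)/def2-SVP in the gas phase: electronic energies, counted from the minimum at the reactant end of the path; a bond's progress is the share made of its change in Wiberg bond order between the path's two ends.

56.0 kcal/mol is the barrier, +30.5 kcal/mol the reaction energy.

At the saddle point C5-C1 measures 2.17 Å (bond order 0.38) and C4-C1 measures 2.07 Å (bond order 0.43).

There the two breaking bonds have come 58% of their way on the mean; in its class, 333 steps computed alike, the median is 58% and eight of ten lie between 56% and 60%: this step lies inside that span.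

Cut in two at their median reaction energy, +28.4 kcal/mol, these steps stand so: the less uphill half has its saddle points at a median of 57%, the other half at 58%: within a point of each other: in this class the two halves do not part; this step is of the more uphill half.

Three classes computed alike, in the order of their median reaction energies, each with that median and with the median of how far the bonds have come at its saddle points: a 1,3-dipolar cycloaddition of an azomethine ylide to an alkyne, 123 steps: -67.2 kcal/mol, 21%; a 1,3-dipolar cycloaddition of an azide to an alkene, 434 steps: -21.0 kcal/mol, 35%; this step's class, 333 steps: +28.4 kcal/mol, 58%.

Eight of ten or more of the steps of this step's class keep within 2 points of its median; allow for as much on a next step of the class. On the same geometries the more reliable ωB97M-V/def2-TZVP gives this step a reaction energy of +25.4 kcal/mol. At ωB97M-V/def2-TZVP the median reaction energy for this step's class would be about +24 kcal/mol in place of +28.4 kcal/mol.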